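Take the groups around the reacting atoms in `CO[c:8]1o[cH:2][cH:6][cH:5]1.Fc1cccc(C[CH:9]=[O:3])c1>>CO[C@@:8]12O[C@@H:2]([CH:6]=[CH:5]1)[C@H:9](Cc1cccc(F)c1)[O:3]2`. On the left stands a furan ring. Its C8 carries a methoxy group and sits next to the ring oxygen, and C2, on the other side of that oxygen, carries only a hydrogen. The second molecule is an aldehyde. Its C9 carries a hydrogen, the double bond to O3 and a methylene group, which leads on to a benzene ring bearing fluorine.

Which bonds change? C2-C9 forms, and C8-O3 forms. C6-C5 rises to a double bond. C2-C6 drops to a single bond, C5-C8 drops to a single bond, and C9-O3 drops to a single bond. The reacting atoms form a ring of six atoms on this exo path. The step drawn here, read from left to right, is a hetero-Diels-Alder reaction of a diene with a heterodienophile.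

What would you expect from the structures alone? The forecaster reasoned that making the two new bonds should pay, but it reasoned that the furan must give up the stabilisation of its ring. It also argued that the conjugation of the methoxy group with the ring would be lost in the bicyclic orthoester. The forecaster expected a reaction energy on the downhill side. The forecaster judged the aldehyde a partner that is not strongly activated, and it expected a polar climb on that account.

So how high is the saddle point? Energies are given in electronic energy at ωB97M-V/def2-TZVP//B3LYP-D3(BJ)/def2-SVP in the gas phase and a barrier is counted from the separated molecules, unless something else is named. The calculation finds a barrier that comes to 13.8 kcal/mol above the separated molecules, in electronic energy at ωB97M-V/def2-TZVP//B3LYP-D3(BJ)/def2-SVP in the gas phase. For the barrier, the blind forecast of 26.0 kcal/mol for the barrier in electronic energy above the separated molecules at ωB97M-V/def2-TZVP//B3LYP-D3(BJ)/def2-SVP in the gas phase turned out 12.2 kcal/mol too high.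

Now walk through the kinds of energy. Next comes a barrier that comes to 15.6 kcal/mol above the separated molecules, in electronic energy with zero-point energy at ωB97M-V/def2-TZVP//B3LYP-D3(BJ)/def2-SVP in the gas phase. And the step after that? You arrive at a barrier that comes to 14.8 kcal/mol above the separated molecules, in enthalpy at ωB97M-V/def2-TZVP//B3LYP-D3(BJ)/def2-SVP in the gas phase. What does free energy bring? The harmonic treatment gives a barrier that comes to 30.0 kcal/mol above the separated molecules, in free energy (harmonic, 1 atm) at ωB97M-V/def2-TZVP//B3LYP-D3(BJ)/def2-SVP in the gas phase. And with the low modes treated separately? The calculation reaches a barrier that comes to 30.4 kcal/mol above the separated molecules, in free energy (low modes after Grimme, 1 atm) at ωB97M-V/def2-TZVP//B3LYP-D3(BJ)/def2-SVP in the gas phase.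

One more choice remains. The standard state of a free energy for dissolved molecules fixes the concentration of each molecule and leaves the pressure aside. The harmonic treatment now brings a barrier that comes to 28.1 kcal/mol above the separated molecules, in free energy (harmonic, 1 M) at ωB97M-V/def2-TZVP//B3LYP-D3(BJ)/def2-SVP in the gas phase. The low-mode treatment brings a barrier that comes to 28.5 kcal/mol above the separated molecules, in free energy (low modes after Grimme, 1 M) at ωB97M-V/def2-TZVP//B3LYP-D3(BJ)/def2-SVP in the gas phase.

Where does the step lead? The path ends with a reaction energy of -1.6 kcal/mol between the minima at the two ends of the path, in electronic energy at ωB97M-V/def2-TZVP//B3LYP-D3(BJ)/def2-SVP in the gas phase. The same path shows a reaction energy of 5.5 kcal/mol between the minima at the two ends of the path, in electronic energy at B3LYP-D3(BJ)/def2-SVP in the gas phase. The two sides show a reaction energy of -7.9 kcal/mol between the separate, relaxed molecules of the two sides, in electronic energy at ωB97M-V/def2-TZVP//B3LYP-D3(BJ)/def2-SVP in the gas phase. The blind forecast of -6.0 kcal/mol for the reaction energy in electronic energy between the separate, relaxed molecules of the two sides at ωB97M-V/def2-TZVP//B3LYP-D3(BJ)/def2-SVP in the gas phase turned out 1.9 kcal/mol too high, which counts as a hit.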